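`C/[C:3]([CH3:5])=[C:8](\c1ccco1)[CH:6]=[O:7]`

Start from the drawing: the furan ring sits on C8, right next to the aldehyde carbon C6, and C3 carries a second methyl group beside the one that reacts. The step as drawn: `C/[C:3]([CH3:5])=[C:8](\c1ccco1)[CH:6]=[O:7]>>C[C:3](=[CH2:5])/[C:8](c1ccco1)=[CH:6]\[OH:7]`. As drawn, from left to right, this step is a [1,5] sigmatropic shift of hydrogen from a methyl group, cis to the carbonyl group, to the oxygen of an enone or enal, giving a dienol.

On the left stands one molecule, an enal, with its carbon-carbon double bond between C3 and C8 and its carbonyl group between C6 and O7. The methyl carbon that reacts is C5, and H5 is one of its three hydrogens. The atom that takes up H5 is the carbonyl oxygen O7, joined to C5 through the chain C3, C8, C6. On the right stands one molecule again, a dienol: O7 carries the former H5 as a hydroxyl group on C6, and C5 is now a methylene end on C3. The new bond on the product side is H5-O7. The bond that is gone is H5-C5. Along the chain, C5-C3 rises to a double bond, C3-C8 drops to a single bond, C8-C6 rises to a double bond, and C6-O7 drops to a single bond. On the new C8-C6 double bond, O7 is drawn on the same side as C3. Neither molecule carries a formal charge.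

Each reaction energy is the difference between the reactant and the product, each at its lowest located minimum: what the product side has, less what the reactant side has; the class is one in which one molecule becomes another; geometries, harmonic frequencies and energies are all computed at B3LYP-D3(BJ)/def2-SVP in the gas phase. A correction of +0.9 kcal/mol leads from this step's reaction energy of 8.0 kcal/mol in electronic energy to 8.9 kcal/mol with zero-point energy. Every vibration keeps some energy even at absolute zero, its zero-point energy; the number of molecules stays the same, so no free motion is traded for vibration: the correction comes from vibrations that have grown stiffer or softer. Leaving the class aside and counting all 14,077 computed steps in which one molecule becomes another, none larger than 26 non-hydrogen atoms, the corrections have their median at 0.0 kcal/mol; -0.9 kcal/mol to +1.8 kcal/mol holds four in five; for a step whose class is not counted, that gives: the electronic reaction energy as it stands, margin 1.8 kcal/mol. In this one class 153 steps are counted: median correction +0.8 kcal/mol, four fifths of them between +0.5 kcal/mol and +1.0 kcal/mol; the step told here stands inside that range. For a further step of the class: add 0.8 kcal/mol to its electronic reaction energy to obtain the one with zero-point energy; margin 0.3 kcal/mol, that range's farthest reach from its median; a margin here is on the correction alone, not on the reaction energy's own accuracy. On this step the coarser rule adds nothing: 8.0 kcal/mol against 8.9 kcal/mol computed, 0.9 kcal/mol apart, inside the coarser rule's margin of 1.8 kcal/mol. The class's rule yields 8.0 kcal/mol plus 0.8 kcal/mol, that is 8.8 kcal/mol, and leaves 0.1 kcal/mol to the computed 8.9 kcal/mol: inside the class's margin of 0.3 kcal/mol; of the two the class's rule lands nearer.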